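`N#C[C:6]1=[C:5](C2CC2)[C@H:2]2O[C@@H:4]1[CH:7]=[CH:3]2>>N#C[c:6]1[c:5](C2CC2)[cH:2]o[cH:4]1.[CH:3]#[CH:7]`

`N#C[C:6]1=[C:5](c2ccccc2F)[C@H:2]2O[C@@H:4]1[CH:7]=[CH:3]2>>N#C[c:6]1[c:5](-c2ccccc2F)[cH:2]o[cH:4]1.[CH:3]#[CH:7]`

Taken from left to right as drawn, the one reaction is a retro-Diels-Alder loss of an alkyne from a 7-oxanorbornadiene to a furan and so is the other.

Both reactions share one frame. On the left-hand side of each stands one bicyclic molecule: a six-membered carbon ring of C2, C5, C6, C4, C7 and C3, bridged across C2 and C4 by an oxygen atom, with a cyano group on C6. On the right-hand side of each stand two molecules: a furan, whose five-membered ring holds that oxygen with C2, C5, C6 and C4, and acetylene, built from C3 and C7 with their hydrogens. Two bonds of the left-hand side are gone on the right: C2-C3 and C4-C7. C5-C6 is a double bond on the left and a single bond on the right. C2-C5 and C6-C4 are single bonds on the left and double bonds in the furan. C7-C3 is a double bond on the left and the triple bond of acetylene on the right. The one group that is changed is the substituent on C5: a cyclopropyl ring in the cyclopropyl member, a 2-fluorophenyl ring in the 2-fluorophenyl member. On the left-hand side it stands on C5 itself, an atom whose bonds to C2 and C6 change, and next to C2, the atom that loses C2-C3. On the right-hand side it stands on C5 of the furan, between C2 and C6, and the acetylene carries no part of it.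

Which member has the lower, that is the more negative, reaction energy is said only for differences above 1.0 kcal/mol; for both members the reaction energy is taken between the separate, relaxed molecules of the two sides, right-hand side less left-hand side; the reaction energies compared are electronic ones, from the single level B3LYP-D3(BJ)/def2-SVP; structures are not part of the comparison: reactants and products are the gas-phase ones in both media.

In the gas phase, 18.1 kcal/mol is computed as the reaction energy of the cyclopropyl member, 19.4 kcal/mol as that of the 2-fluorophenyl member: the cyclopropyl member is lower in reaction energy by 1.3 kcal/mol.

In a conductor-like polarizable continuum model of toluene the reaction energy of the cyclopropyl member is 17.7 kcal/mol and that of the 2-fluorophenyl member 18.7 kcal/mol; neither is named as the lower, since 1.0 kcal/mol is too close to call.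

Subtracting the cyclopropyl member's reaction energy from the 2-fluorophenyl member's gives the energy of a formal exchange: the 2-fluorophenyl member's reaction forwards, the cyclopropyl member's backwards.

As the medium changes, the cyclopropyl member's reaction energy shifts by -0.4 kcal/mol, the 2-fluorophenyl member's by -0.7 kcal/mol; the difference reads +1.3 kcal/mol in the gas phase and +1.0 kcal/mol in the conductor-like model of toluene and so changes by 0.3 kcal/mol.

For 202 pairs from 157 reactions of the class, the median shift of a reaction energy is 0.6 kcal/mol in size, the median change of a difference 0.2 kcal/mol; eight in ten differences change by 0.4 kcal/mol or less; a lower member can be named in the gas phase in 108 pairs: in the conductor-like model of toluene the same member is lower in 101, the other in none, and the call is too close in 7; this pair is part of that count.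

Given a further pair from this class, estimate the difference in the conductor-like model of toluene by the one in the gas phase; eight times out of ten the two lie within 0.4 kcal/mol; in 101 of the 108 ranked pairs the lower member stays the same; one reaction energy alone shifts by 0.6 kcal/mol in the median, at least double the 0.2 kcal/mol of a difference; agreement between the two settings is counted; the accuracy of the continuum model is a separate matter.

This pair: a change of 0.3 kcal/mol in the difference, within the 0.4 kcal/mol that covers eight pairs in ten; the cyclopropyl member lies lower in the gas phase, while in the conductor-like model of toluene no lower member can be named.

How often such an estimate holds was counted on some computed cases of the class; for further cases it may hold less often.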